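Let us put the two imines side by side on the board, `[CH2:3]=[N:6]CC(=O)OC` and `[CH2:3]=[N:6]c1ccc(Cl)cc1`, each with methanol, `[CH3:9][OH:4]`, as its partner. C3 carries two hydrogens in both, and the one group we have changed sits on N6, an atom that gains a bond. The (methoxycarbonyl)methyl member has a methylene carbon between N6 and the ester group, while the 4-chlorophenyl member has its ring directly on N6, with the chlorine para to it. H9 moves from C9 to C3, and H4 moves from O4 to N6. Two bonds form, H9-C3 and H4-N6, and two break, H9-C9 and O4-H4. C9-O4 rises to a double bond, C3-N6 drops to a single bond, and formaldehyde and the amine are left.

What should the group on N6 do? The forecaster reasoned that the transfer of H9 would be the demanding part, with negative charge gathering on the imine fragment. It argued that an aryl ring on nitrogen would conjugate with the carbon-nitrogen double bond and lower its acceptor orbital. The para chlorine should pull density out of the ring and let that charge leak into it. The ester arm was thought to act only inductively through a saturated carbon. The forecaster judged that the weaker basicity of an aryl-bearing N6 would matter less inside the cyclic array. The forecaster expected the 4-chlorophenyl imine to have the lower barrier and guessed a size for the gap.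

What follows is electronic energy at ωB97M-V/def2-TZVP on geometries from B3LYP-D3(BJ)/def2-SVP in the gas phase wherever nothing else is named, with each barrier counted from the separated molecules. The blind forecast that the 4-chlorophenyl member would have the lower barrier does not hold: the barrier in electronic energy above the separated molecules at ωB97M-V/def2-TZVP//B3LYP-D3(BJ)/def2-SVP in the gas phase for the (methoxycarbonyl)methyl member, 27.5 kcal/mol, is lower than that for the 4-chlorophenyl member, 28.9 kcal/mol. On the size of the gap, the blind forecast of 3.0 kcal/mol for the gap by which the 4-chlorophenyl member would lie below the other, both barriers taken in electronic energy above the separated molecules at ωB97M-V/def2-TZVP//B3LYP-D3(BJ)/def2-SVP in the gas phase, came out 4.4 kcal/mol too large. In the calculation, the barrier in electronic energy above the separated molecules at ωB97M-V/def2-TZVP//B3LYP-D3(BJ)/def2-SVP in the gas phase of the 4-chlorophenyl member lies 1.4 kcal/mol above that of the (methoxycarbonyl)methyl member.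

Now we look at each transition state. Bond orders are Wiberg bond orders in the IAO basis and charges are IAO charges, at B3LYP-D3(BJ)/def2-SVP. The transition state is central in both members.

We begin at N6, the atom that carries the change, where H4 arrives from O4. At the transition state of the (methoxycarbonyl)methyl member, O4-H4 and H4-N6 are about equally far along, and at the transition state of the 4-chlorophenyl member, O4-H4 and H4-N6 are about equally far along. C3 stands next to N6, and H9 arrives there from C9. Setting the two forming bonds against each other, at the transition state of the (methoxycarbonyl)methyl member, H9-C3 is less advanced than H4-N6, and H4-N6 is further along than H9-C3 at the transition state of the 4-chlorophenyl member. For H9 alone, on its way between the two carbons, H9-C9 and H9-C3 are about equally far along at the transition state of the (methoxycarbonyl)methyl member, and at the transition state of the 4-chlorophenyl member, H9-C9 and H9-C3 are about equally far along. Now the two breaking bonds: at the transition state of the (methoxycarbonyl)methyl member, O4-H4 is further along than H9-C9, and O4-H4 is further along than H9-C9 at the transition state of the 4-chlorophenyl member.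

The two members are about the same in the H9-C3 distance, the H4-N6 distance, the H9-C9 distance, the O4-H4 distance, the charge on H9, the charge on C9, the charge on O4, the charge on H4 and the charge on C3, all at the transition state. Back to the atom that carries the group: the calculation has -0.28 e on N6 at the transition state of the (methoxycarbonyl)methyl member beside -0.26 e on N6 at the transition state of the 4-chlorophenyl member.

Where does the step end? The reaction energy in electronic energy between the separate, relaxed molecules of the two sides at ωB97M-V/def2-TZVP//B3LYP-D3(BJ)/def2-SVP in the gas phase for the (methoxycarbonyl)methyl member, -6.3 kcal/mol, and that for the 4-chlorophenyl member, -6.3 kcal/mol, are about the same.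

We close the board with the two barriers once again. The barrier in electronic energy above the separated molecules at B3LYP-D3(BJ)/def2-SVP in the gas phase for the 4-chlorophenyl member, 17.2 kcal/mol, is higher than that for the (methoxycarbonyl)methyl member, 15.2 kcal/mol.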